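How high is the barrier when an aromatic ketone takes hydrogen from an iridium complex? The step is drawn here: `CN1CCN(C(=O)c2cc3c([C:6](C)=[O:3])cccc3[nH]2)CC1.[IrH+:5]<-1<-2<-3<-4<-5([N:7](S(c6ccc(C)cc6)(=O)=O)CC[NH2:4]1)<-[cH]1[cH-]5[cH]4[cH]3[cH]21>>CN1CCN(C(=O)c2cc3c([C@@H:6](C)[OH:3])cccc3[nH]2)CC1.[Ir+:5]<-1<-2<-3<-45(<-[cH]6[cH-]4[cH]3[cH]2[cH]16)[NH:4]CC[N:7]5S(c1ccc(C)cc1)(=O)=O`. The ketone partner is an indole with an acetyl group on its benzene ring and a methylpiperazine amide on its pyrrole ring. The source of both geometries and energies is a neural network potential, OrbMol v2. In the starting complex Ir5 bears cyclopentadienyl and a tosylated ethylenediamine. Ir5 also holds the hydride H5, its neighbour N4 holds the proton H4, and the tosyl group sits on N7. The whole is neutral, as the charges drawn on the metal and on its ring cancel. The step is the reduction of a carbonyl group by an iridium hydride and the amine bound beside it. In the drawing C6-H5 and O3-H4 form, and Ir5-H5 and N4-H4 break. The two drawn molecules form one complex at the start and at the end. In the end form the indole partner carries a secondary alcohol at C6, now a stereocentre, and the metal holds N4 as an amide nitrogen. The drawing leaves questions open. How far has each hydrogen travelled at the saddle point? How do the partners lie there? How do the carbonyl bond and the nitrogens on the metal respond?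

The geometries answer in turn. Ir5-H5 goes from 1.59 Å before the step to 1.92 Å at the saddle; N4-H4 moves from 1.02 Å before the step to 1.20 Å at the saddle point. The hydride still bridges metal and carbon at the transition state, nearer to carbon, while the proton is on the move, and the angle N4-H4-O3 is 168° at the transition state. C6-H5 goes from 1.24 Å in the transition structure to 1.10 Å after the step; after the step O3-H4 is 0.97 Å. The saddle-point length of O3-H4 is left out, as the method fixes it less well. In the arrangement computed, the aromatic ring on C6 faces the ring ligand of Ir5. O3-C6 passes from 1.22 Å through 1.33 Å at the saddle point to 1.42 Å. Ir5-N4 comes to 2.09 Å in the transition structure, against 2.14 Å before the step and 1.94 Å after the step; at the transition state Ir5-N7 is 2.05 Å; it is 2.09 Å before the step and 2.02 Å after the step.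

The energies complete the walk. OrbMol v2 aims to copy ωB97M-V/def2-TZVPD, and a small network trained at this level on like steps corrected its electronic energies. Electronic energies contain no zero-point energy, while a hydrogen moves in this step. Values are gas-phase electronic energy, counted from the starting form. The profile opens with a climb of 28.0 kcal/mol to the saddle point. A single arrangement and conformer of the partners was followed, and a lower one may exist. The second minimum sits 9.6 kcal/mol above the first, which leaves a return barrier of 18.4 kcal/mol. Only this step of the cycle was calculated.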